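`CC(=O)[N-:2]/[N+:6](C)=[N:5]/C.CC(=O)[C:7]#[CH:4]`

Five reacting atoms make up the ring in which the bonds change at the saddle point: N2, N6 and N5 from one molecule, C7 and C4 from the other, in the reaction `CC(=O)[N-:2]/[N+:6](C)=[N:5]/C.CC(=O)[C:7]#[CH:4]>>CC(=O)[N:2]1[N:6](C)[N:5](C)[C:7](C(C)=O)=[CH:4]1`. The step drawn here, read from left to right, is a 1,3-dipolar cycloaddition of an azimine to an alkyne.

The partner with the three nitrogens is `C/[N:5]=[N+:6](\C)[N-:2]C(C)=O`. Its chain runs N2, N6, N5. N2 carries a formal negative charge and an acetyl group. N6, in the middle of the chain, carries a formal positive charge and a methyl group. N5 carries a methyl group of its own and is joined to N6 by a double bond. The link between N2 and N6 is drawn as a single bond. The two outer atoms of the chain, N2 and N5, are the ones that take up new bonds.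

The other partner is `[CH:4]#[C:7]C(C)=O`, a small alkyne. C4 is the open end of the triple bond and carries one hydrogen. C7 is the inner alkyne carbon and carries the second acetyl group of the step, attached through its carbonyl carbon.

Two bonds form: N5-C7 and N2-C4. The pairing is plain to see on the drawing: the methyl-bearing N5 goes onto the acetyl-bearing C7, and the acetyl-bearing N2 goes onto the hydrogen-bearing C4. No bond breaks. N5-N6 drops to a single bond, and C7-C4 goes from a triple bond to a double bond. N6-N2 is drawn single on both sides.

The product is `CC(=O)[C:7]1=[CH:4][N:2](C(C)=O)[N:6](C)[N:5]1C`. N2, N6, N5, C7 and C4 now stand in a closed ring, with C7-C4 as its one double bond, and the formal charges on N2 and N6 are gone. Three nitrogens sit in a row in that ring. The two acetyl groups stand on N2 and C7, the two neighbours of C4, and the two methyl groups stand on the adjacent atoms N5 and N6. C4 keeps its hydrogen, and every atom of both partners ends up in the product.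

A bond's progress is the share made of its change in Wiberg bond order from end to end of the path; the energies, electronic, in the gas phase, at B3LYP-D3(BJ)/def2-SVP, count from the complex of the two partners. 9.3 kcal/mol is the barrier, -59.0 kcal/mol the reaction energy. The saddle point has N5-C7 at 2.66 Å (bond order 0.15) and N2-C4 at 1.90 Å (bond order 0.46). At the saddle point the two forming bonds have come 27% of their way on the mean; its class, 158 steps computed alike, has a median of 30%, with eight of ten from 28% to 32%: this step lies at the lower edge of that span, within a point of its end. Cut in two at their median reaction energy, -51.5 kcal/mol, these steps stand so: the more downhill half has its saddle points at a median of 29%, the other half at 30%: within a point of each other: in this class the two halves do not part; this step is of the more downhill half. Three classes computed alike, in the order of their median reaction energies, each with that median and with the median of how far the bonds have come at its saddle points: this step's class, 158 steps: -51.5 kcal/mol, 30%; a 1,3-dipolar cycloaddition of a nitrone to an alkene, 415 steps: -20.9 kcal/mol, 39%; a [1,7]-sigmatropic hydrogen shift, 67 steps: -3.7 kcal/mol, 49%. Within 2 points of the median of this step's class: there lie eight of ten or more of its steps, and so much a next step of the class has to allow for.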